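What can be said from the drawings alone, before any calculation is consulted? `[N-:5]=[N+:6]=[O:4]` is a chain of three atoms, with N6 in the middle bearing a formal positive charge, N5 at one end bearing a formal negative charge, and O4 at the other end. `COC[CH:3]=[CH2:2]` has a double bond between C2 and C3. C2 is a bare methylene end. C3 carries one hydrogen and the methoxymethyl group, and the ether oxygen of that group stands one carbon away from C3. So the two carbons of the double bond differ, and the two ends of the chain differ as well. That leaves two ways for the ends to meet the carbons, and the drawings alone cannot choose between them.

One way runs as `[N-:5]=[N+:6]=[O:4].COC[CH:3]=[CH2:2]>>COC[C@H:3]1[N:5]=[N:6][O:4][CH2:2]1`. Here O4-C2 forms and N5-C3 forms, and a ring of five atoms closes: C3, N5, N6, O4 and C2. The product is `COC[C@@H:3]1[CH2:2][O:4][N:6]=[N:5]1`, with the substituted carbon bonded to nitrogen. C2-C3 drops to a single bond, and O4-N6 drops to a single bond.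

The other way runs as `[N-:5]=[N+:6]=[O:4].COC[CH:3]=[CH2:2]>>COC[C@@H:3]1[O:4][N:6]=[N:5][CH2:2]1`. Now O4-C3 forms and N5-C2 forms, and the ring closes through C3, O4, N6, N5 and C2. The product is `COC[C@H:3]1[CH2:2][N:5]=[N:6][O:4]1`, with the substituted carbon bonded to oxygen. C3-C2 drops to a single bond, and O4-N6 drops to a single bond.

The atoms are the same on both sides of this fork, and only their connections differ. What has to be known, then? How long are the new bonds at each transition state? How high is each barrier above the shared starting molecules? And can the two paths be told apart at all?

Take the path with the substituted carbon at nitrogen. In the calculation, the reacting atoms form a ring of five atoms at the transition state, and the optimised structure has 2.07 Å for O4-C2 and 2.01 Å for N5-C3 at the transition state of the substituted carbon at nitrogen path. A distance alone gives no measure of how much bond exists, and a second measure is needed. Here bond orders are Wiberg bond orders in the IAO basis, at B3LYP-D3(BJ)/def2-SVP. On this measure, O4-C2 stands at 38% of its change in bond order at the transition state of the substituted carbon at nitrogen path, and N5-C3 stands at 45% of its change in bond order.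

The same questions go to the other path, where the ring at the transition state also has five atoms. Its saddle point has 2.08 Å for O4-C3 and 2.00 Å for N5-C2 at the transition state of the substituted carbon at oxygen path. O4-C3 stands at 36% of its change in bond order, and N5-C2 stands at 46% of its change in bond order.

Where do these saddle points stand along their paths? The transition state is central in both paths.

The energies come next, and they need a common footing. Energies are given in electronic energy at ωB97M-V/def2-TZVP//B3LYP-D3(BJ)/def2-SVP in the gas phase and a barrier is counted from the separated molecules, unless something else is named. The barrier in electronic energy above the separated molecules at ωB97M-V/def2-TZVP//B3LYP-D3(BJ)/def2-SVP in the gas phase on the substituted carbon at oxygen path, 28.4 kcal/mol, and that on the substituted carbon at nitrogen path, 28.8 kcal/mol, are about the same.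

Can anything be read into the gap? The barrier in electronic energy above the separated molecules at ωB97M-V/def2-TZVP//B3LYP-D3(BJ)/def2-SVP in the gas phase of the substituted carbon at nitrogen path and that of the substituted carbon at oxygen path lie 0.4 kcal/mol apart, which counts as about the same. For the verdict, the substituted carbon at oxygen path and the substituted carbon at nitrogen path lie too close to name a winner.

What of the two products, measured against the starting molecules? The reaction energy in electronic energy between the separate, relaxed molecules of the two sides at ωB97M-V/def2-TZVP//B3LYP-D3(BJ)/def2-SVP in the gas phase on the substituted carbon at oxygen path, -14.3 kcal/mol, is lower than that on the substituted carbon at nitrogen path, -12.9 kcal/mol.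

One doubt remains: how much of the barrier comparison hangs on the method? The barrier in electronic energy above the separated molecules at B3LYP-D3(BJ)/def2-SVP in the gas phase on the substituted carbon at oxygen path, 23.2 kcal/mol, and that on the substituted carbon at nitrogen path, 23.6 kcal/mol, are about the same.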